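On the left of `CO[B:4](OC)[CH2:3][C:5]#[CH:8].CC(C)(Br)[CH:1]=[O:9]>>CO[B:4](OC)[O:9][C@H:1](C(C)(C)Br)[CH:8]=[C:5]=[CH2:3]`, two methoxy groups sit on the boron B4, and B4 is bonded to the methylene carbon C3, which stands next to the triple bond between C5 and C8; the terminal carbon C8 bears a hydrogen. The partner is an aldehyde: its carbonyl carbon C1 bears a hydrogen and is double-bonded to O9, and the carbon next to C1 holds a bromine and two methyl groups. The step drawn here, read from left to right, is a propargylboration of an aldehyde, in which the far end of the triple bond takes the carbonyl carbon over a ring of six. Two bonds form, C8-C1 and B4-O9, and one breaks, C3-B4. On the product side, boron B4 is bonded to three oxygens: the two of the methoxy groups and O9. O9-C1 drops to a single bond, so the carbonyl group is gone and O9 bridges B4 and C1. C5-C3 rises to a double bond. C8-C5, drawn triple on the left, is drawn double on the right. C8, C5 and C3 therefore make up an allene with C5 at its centre and a methylene end at C3. The aldehyde carbon C1 becomes a stereocentre, drawn as one definite configuration, and the product is a single molecule, a borate ester. A reaction energy here is the product side's energy less the reactant side's, taken between the separate, relaxed molecules of the two sides; geometries, harmonic frequencies and energies are all computed at B3LYP-D3(BJ)/def2-SVP in the gas phase; in this class two molecules become one. For this step the calculation gives a reaction energy of -49.1 kcal/mol in electronic energy and of -46.1 kcal/mol with zero-point energy: its correction is +3.0 kcal/mol. The correction is a change in zero-point energy, the energy that every vibration keeps even at absolute zero: two molecules end as one, so free motion has turned into further vibrations, and the product side holds more zero-point energy. Whatever the class, over 22,029 computed steps in which two molecules become one, the largest with 28 non-hydrogen atoms, +4.5 kcal/mol is the median correction, and from +3.4 kcal/mol to +5.6 kcal/mol lie four in five; so a step of no known class is estimated by its electronic reaction energy plus 4.5 kcal/mol, with 1.1 kcal/mol as the margin. That count is mostly of cycloadditions, though, and a whole class of any kind can lie outside its margin. In this one class 34 steps are counted: median correction +3.6 kcal/mol, four fifths of them between +3.1 kcal/mol and +4.2 kcal/mol; this step's own correction lies under that range. With the class known, add 3.6 kcal/mol to a further step's electronic reaction energy to get the one with zero-point energy, with a margin of 0.6 kcal/mol, that range's farthest reach from its median; such a margin covers the correction alone and says nothing of how accurate either reaction energy is. This step by the coarser rule: -44.6 kcal/mol, against -46.1 kcal/mol from the calculation, a gap of 1.5 kcal/mol, outside that rule's margin of 1.1 kcal/mol. By the class's rule the estimate is -49.1 kcal/mol plus 3.6 kcal/mol, or -45.5 kcal/mol: a gap of 0.6 kcal/mol to the computed -46.1 kcal/mol, inside that rule's margin of 0.6 kcal/mol; of the two the class's rule lands nearer; since the class's margin is the longer side of the class's range, a step beyond the end nearer the median can still lie inside that margin.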